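`COC(=O)CC[S:1]C.C[C:8](=[O:2])[O:4][OH:6]`

The forecaster thought of S1 as a good soft nucleophile on seeing the two structures. The step as drawn is `COC(=O)CC[S:1]C.C[C:8](=[O:2])[O:4][OH:6]>>COC(=O)CC[S@@:1](C)=[O:6].C[C:8]([OH:2])=[O:4]`. As drawn, from left to right, this step is an oxidation of a sulfide or thiophene at sulfur by a peracid. Partner A is `COC(=O)CC[S:1]C`, which bears S1, and partner B is `C[C:8](=[O:2])[O:4][OH:6]`, which bears O2, O4, O6, H6 and C8.

Which bonds must change? S1-O6 and H6-O2 form, and O6-H6 and O6-O4 break. O6 bears H6 and is joined to O4, and O4 is joined to C8, which carries O2 as its carbonyl oxygen.

How high should the climb be? The forecaster pictured one cyclic rearrangement with sulfur attacking O6 along the line of the O6-O4 bond. It reasoned that the ester group two carbons from S1 should lower the nucleophilicity of sulfur a little. It expected a slightly higher barrier on that account than for a plain dialkyl sulfide. The forecaster reasoned that the methyl group on the other side should act as a donor and keep sulfur quite nucleophilic. It expected O2 to keep the proton relay inside the molecule and the barrier down.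

What should the saddle point look like? The forecaster expected the O6-O4 bond to be stretched and S1-O6 to be forming. It assumed that H6 would stay mostly on O6 and would move only a little toward O2. It expected a fairly long H6-O2 distance and a sulfur-oxygen distance beyond that of a full bond. The forecaster reasoned that the large exothermicity and the still loose forming bond should place the transition state early on the path.

How high is the climb in the calculation? Unless something else is named, an energy here is an electronic energy at B3LYP-D3(BJ)/def2-TZVP on geometries from B3LYP-D3(BJ)/def2-SVP in the gas phase, and a barrier is counted from the complex of the two partners. The whole step has a reaction energy in electronic energy between the minima at the two ends of the path at B3LYP-D3(BJ)/def2-TZVP//B3LYP-D3(BJ)/def2-SVP in the gas phase that comes to -53.6 kcal/mol. For the climb to the saddle point, the calculation gives a barrier in electronic energy above the complex of the two partners at B3LYP-D3(BJ)/def2-TZVP//B3LYP-D3(BJ)/def2-SVP in the gas phase that comes to 9.8 kcal/mol. The blind forecast of 12.0 kcal/mol for the barrier in electronic energy above the complex of the two partners at B3LYP-D3(BJ)/def2-TZVP//B3LYP-D3(BJ)/def2-SVP in the gas phase came out 2.2 kcal/mol too high.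

How long are the changing bonds at the saddle point? The new sulfur-oxygen bond has an S1-O6 distance of 1.53 Å at the product end of the path, and the saddle point has an S1-O6 distance of 2.22 Å at the transition state. The forecast of 2.05 Å for S1-O6 came out 0.17 Å too short. The new bond to hydrogen has an H6-O2 distance of 1.02 Å at the product end of the path, and the saddle point has an H6-O2 distance of 1.70 Å at the transition state. The forecast of 1.65 Å for H6-O2 came out 0.05 Å too short, which counts as a hit. The bond from O6 to hydrogen goes from an O6-H6 distance of 1.00 Å at the reactant end of the path to an O6-H6 distance of 1.00 Å at the transition state. The oxygen-oxygen bond goes from an O6-O4 distance of 1.43 Å at the reactant end of the path to an O6-O4 distance of 1.79 Å at the transition state.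

What motion carries the atoms across? The saddle point has a single imaginary frequency of 312i cm-1. In that mode, S1-O6 makes up 51% of the stretching of the four forming and breaking bonds in the imaginary mode. Beside it, O6-O4 makes up 45% of the stretching of the four forming and breaking bonds in the imaginary mode. The path runs in one stage.

How far have the bonds come? Bond orders are Wiberg bond orders in the IAO basis and charges are IAO charges, at B3LYP-D3(BJ)/def2-SVP. The forming bonds show S1-O6 with a bond order of 0.41 at the transition state and H6-O2 with a bond order of 0.12. The breaking bonds show O6-H6 with a bond order of 0.74 and O6-O4 with a bond order of 0.54. S1-O6 has covered 34% of the way to its product bond order, and H6-O2 has covered 12% of the way to its product bond order. O6-O4 has covered 44% of the way to its product bond order, and O6-H6 has covered 2% of the way to its product bond order. Between the partners, partner A has given up 0.39 e of charge at the transition state. On average the four forming and breaking bonds stand at 23% of their change in bond order at the transition state, with a synchronicity of 0.54 at the transition state. The blind forecast that the transition state would be early holds: the saddle point is early.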